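A methyl group and a formyl group share one ring carbon, and a para-chlorophenyl group stands on the ring carbon next to it: `C[C@:5]1([CH:1]=O)[CH:3]=[CH:6][CH:7]=[C:8]1c1ccc(Cl)cc1>>C[C:5]1=[CH:3][CH:6]=[CH:7][C@@:8]1(c1ccc(Cl)cc1)[CH:1]=O`.

As drawn, from left to right, this step is a [1,5]-sigmatropic shift of an acyl group around a cyclopentadiene ring.

The starting molecule is a cyclopentadiene, a ring of five carbons that runs C5, C3, C6, C7, C8 and back to C5. C5 is its one saturated ring carbon, a quaternary stereocentre that carries the methyl group and the formyl group. C1 is the formyl carbon, with its doubly bonded oxygen and its one hydrogen. One ring neighbour of C5 is C8, a ring carbon with no hydrogen that carries the para-chlorophenyl group and holds a double bond to C7. The other ring neighbour is C3, which bears one hydrogen and holds a double bond to C6. C6 and C7 each bear one hydrogen and are joined by a single bond.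

In this step C1-C5 breaks and C1-C8 forms, and the formyl group ends on the ring carbon that holds the para-chlorophenyl group. Four ring bonds change as well. C8-C7 drops to a single bond and C6-C3 drops to a single bond, while C5-C3 rises to a double bond and C7-C6 rises to a double bond.

The product, `C[C:5]1=[CH:3][CH:6]=[CH:7][C@:8]1([CH:1]=O)c1ccc(Cl)cc1`, is a new cyclopentadiene. Its saturated ring carbon is now C8, a stereocentre bearing the formyl group and the para-chlorophenyl group, and C5 is a doubly bonded ring carbon that keeps the methyl group.

On geometries from B3LYP-D3(BJ)/def2-SVP throughout: electronic energies in the gas phase, with barriers from the reactant at its lowest located minimum.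

The barrier of this step: 17.0 kcal/mol at B3LYP-D3(BJ)/def2-SVP; 16.9 kcal/mol at B3LYP-D3(BJ)/def2-TZVP; the move, -0.1 kcal/mol.

In its class, 60 steps computed alike, the same change comes to +0.3 kcal/mol in the median and to between -0.4 kcal/mol and +1.1 kcal/mol in eight of ten: this step lies inside that span.

A small median move, +0.3 kcal/mol: on a next step of this class computed alike allow for 0.8 kcal/mol around the barrier at B3LYP-D3(BJ)/def2-SVP with the median added: so near the sum came to the barrier at B3LYP-D3(BJ)/def2-TZVP in eight of ten or more of these steps.

On this step itself 17.0 kcal/mol with the median added gives 17.3 kcal/mol, 0.4 kcal/mol from the 16.9 kcal/mol at B3LYP-D3(BJ)/def2-TZVP: within that allowance.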